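How does an oxygen of this peracid end up on the sulfur, and how high is the barrier of that step?

Start from the structures as drawn: `COc1ccccc1[S:9]C.C[C:4](=[O:1])[O:2][OH:7]>>COc1ccccc1[S@:9](C)=[O:7].C[C:4]([OH:1])=[O:2]`.

The step drawn here, read from left to right, is an oxidation of a sulfide or thiophene at sulfur by a peracid.

Take the sulfide first, `COc1ccccc1[S:9]C`. Its sulfur, S9, has two bonds: one to a methyl group and one to a carbon of a benzene ring. The ring carbon next to that one bears a methoxy group, which places the methoxy group ortho to the sulfur. On the left-hand side S9 has no bond to any oxygen.

The partner is peracetic acid, `C[C:4](=[O:1])[O:2][OH:7]`. Its carbon C4 bears a methyl group, a double bond to O1 and a single bond to O2. O2 is joined to a second oxygen, O7, and O7 bears the hydrogen H7. The chain therefore runs from C4 through O2 and O7 to H7, with O1 attached at C4.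

Now compare the two sides of the arrow. Two bonds form, two break, and two others change their order. S9-O7 forms, which joins the sulfur of one molecule to the oxygen of the other. O7-O2 breaks, and O7-H7 breaks. H7-O1 forms, so the hydrogen ends on the oxygen that was double-bonded to C4. At C4 itself, O2-C4 rises to a double bond and C4-O1 drops to a single bond. The benzene ring, the methoxy group and the two methyl groups keep all their bonds.

The new molecules are the sulfoxide `COc1ccccc1[S@:9](C)=[O:7]`, with S9 now bearing O7 and drawn with a defined configuration, and acetic acid `C[C:4](=[O:2])[OH:1]`, whose hydroxyl oxygen is O1.

Counted from the separated molecules; in this class two molecules meet at the saddle point; all at B3LYP-D3(BJ)/def2-SVP, geometries and harmonic frequencies too, as ideal gases at 298.15 K and 1 atm each.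

The Gibbs free energy of activation is the electronic barrier plus the changes in zero-point energy and thermal enthalpy, plus the entropy term, which is minus the temperature times the change in entropy.

2.6 kcal/mol in electronic energy, 13.9 kcal/mol in free energy: a correction of +11.3 kcal/mol.

By itself the entropy term is +11.4 kcal/mol: two molecules that moved freely are one unit at the saddle point, and that motion is now vibration.

69 reactions of the class are counted: their median correction is +10.5 kcal/mol, and four of five run from +9.8 kcal/mol to +11.9 kcal/mol; here it lies inside that range.

For a further reaction of the class: its electronic barrier plus 10.5 kcal/mol, margin 1.4 kcal/mol: enough in at least four of five counted reactions.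

This reaction's own sum, 13.1 kcal/mol, misses the computed 13.9 kcal/mol by 0.8 kcal/mol: inside the margin.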